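`Br/[CH:9]=[CH:4]/[O:5][CH2:3][C:6]#[CH:7]>>Br[C@H:9]([CH:7]=[C:6]=[CH2:3])[CH:4]=[O:5]` and `CCOC(=O)/[CH:9]=[CH:4]/[O:5][CH2:3][C:6]#[CH:7]>>CCOC(=O)[C@H:9]([CH:7]=[C:6]=[CH2:3])[CH:4]=[O:5]`. The two reactions shown share their class: either one, taken from left to right as drawn, is a propargyl Claisen-type [3,3]-sigmatropic rearrangement to an allene.

One change separates the two reactants: the group on C9 is a bromine atom in the bromo member and an ethoxycarbonyl group in the ethoxycarbonyl member. Note to self on the left-hand side, the same for both: an open-chain ether. O5 is bonded to C4, which is joined to C9 by a double bond, and also to C3, a methylene carbon that carries the alkyne C6-C7 with its terminal hydrogen on C7. Right-hand side: an aldehyde, with C4 as its carbonyl carbon, attached to C9. C9 also carries an allene through C7, and that allene ends in the methylene carbon C3.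

Bonds, told once for both members: C9-C7 forms and O5-C3 breaks. C4-O5 rises to a double bond, and so does C3-C6. C9-C4 drops to a single bond. C6-C7, triple on the left, is double on the right.

The changed group sits directly on C9 on both sides, so it is on an atom whose bonds change. In the ethoxycarbonyl member, the group's carbonyl carbon is the atom attached to C9, and the rest of the group lies beyond that carbon.

Lower means further towards the negative; at 1.0 kcal/mol or less apart, two reaction energies are too close to call; one definition serves both members: right-hand side less left-hand side, taken between the reactant and the product, each at its lowest located minimum; the four reaction energies are electronic energies, computed for the gas phase; at neither level is a structure relaxed again: reactants and products stand as optimised at B3LYP-D3(BJ)/def2-SVP. The bromo member's reaction energy at B3LYP-D3(BJ)/def2-SVP amounts to -27.3 kcal/mol, the ethoxycarbonyl member's to -15.9 kcal/mol; the difference comes to 11.4 kcal/mol, and the lower value belongs to the bromo member. At B3LYP-D3(BJ)/def2-TZVP, -27.1 kcal/mol is computed as the reaction energy of the bromo member, -16.2 kcal/mol as that of the ethoxycarbonyl member; the difference comes to 10.9 kcal/mol, and the lower value belongs to the bromo member. Subtracting the bromo member's reaction energy from the ethoxycarbonyl member's gives the energy of a formal exchange: the ethoxycarbonyl member's reaction forwards, the bromo member's backwards. The step from B3LYP-D3(BJ)/def2-SVP to B3LYP-D3(BJ)/def2-TZVP changes the reaction energy of the bromo member by +0.2 kcal/mol and that of the ethoxycarbonyl member by -0.3 kcal/mol; the difference was +11.4 kcal/mol and becomes +10.9 kcal/mol: a change of 0.5 kcal/mol. The count for this class covers 79 pairs built from 54 reactions: the median sizes are 0.3 kcal/mol for the shift of a reaction energy and 0.4 kcal/mol for the change of a difference; in eight pairs out of ten the change stays at 0.9 kcal/mol or less; ranking is possible at B3LYP-D3(BJ)/def2-SVP for 69 pairs: at B3LYP-D3(BJ)/def2-TZVP the ranking comes out the same in 65, opposite in none, too close to call in 4; this pair is part of that count. In the case of one more pair from this class, the difference at B3LYP-D3(BJ)/def2-TZVP can be put equal to the one at B3LYP-D3(BJ)/def2-SVP, a rule that is off by 0.9 kcal/mol or less eight times out of ten; the ranking is kept in 65 of 69 ranked pairs; for a single reaction energy the median shift, 0.3 kcal/mol, is not above the 0.4 kcal/mol by which a difference changes; what is measured is the change of level, not the error of either level. This pair: a change of 0.5 kcal/mol in the difference, within the 0.9 kcal/mol that covers eight pairs in ten; the bromo member stays the lower member, at B3LYP-D3(BJ)/def2-SVP and at B3LYP-D3(BJ)/def2-TZVP.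

How often such an estimate holds was counted on some computed cases of the class; for further cases it may hold less often.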